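Which of the two new bonds has come further when this pair reaches its saddle point? I start from the drawing: `FC(F)(F)c1cccc(C[C:7]#[CH:1])c1.C[BH:8]C>>C[B:8](C)/[CH:1]=[CH:7]/Cc1cccc(C(F)(F)F)c1`. As drawn, from left to right, this step is a hydroboration of an alkyne by a free monomeric borane, boron and hydrogen adding to one side over four centres. Partner A is `[CH:1]#[C:7]Cc1cccc(C(F)(F)F)c1`, which bears C1 and C7, and partner B is `C[BH:8]C`, which bears H8 and B8.

I read off the reacting atoms one at a time. C1 is the end carbon of the alkyne and carries one hydrogen. C7 is the inner alkyne carbon. It carries a methylene group, and that group links it to a benzene ring with a trifluoromethyl group on it. B8 carries two methyl groups and H8.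

Now the bonds. C1-B8 forms. C7-H8 forms. B8-H8 breaks. That makes two bonds forming and one breaking. C1-C7 is drawn as a triple bond on the left and as a double bond on the right. I have my list, and I move on to the transition state.

How long are the three bonds there? The optimised structure has C1-B8 at 1.77 Å and C7-H8 at 1.86 Å and B8-H8 at 1.25 Å at the transition state. I need yardsticks for these lengths. The two new bonds end with C1-B8 measuring 1.56 Å at the product end of the path and C7-H8 measuring 1.10 Å. The bond that breaks begins with B8-H8 measuring 1.21 Å at the reactant end of the path.

How far has each bond come? I fix my terms here: by bond order is meant the Wiberg bond order in the IAO basis, by charge the IAO charge, at B3LYP-D3(BJ)/def2-SVP. For the bond to boron, C1-B8 has made 50% of its change in bond order at the transition state. For the new bond to hydrogen, C7-H8 has made 12% of its change in bond order. For the bond being given up, B8-H8 has made 20% of its change in bond order. I set the two new bonds side by side. C1-B8 is further along than C7-H8 at the transition state, and along the path C7-H8 lags behind C1-B8.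

Where does this point lie between reactants and product? The transition state is early, and the path has a single stage.

Which partner gives electrons? I compare the two orbital gaps. The gap from the HOMO of partner B to the LUMO of partner A at B3LYP-D3(BJ)/def2-SVP, 7.2 eV, is larger than the gap from the HOMO of partner A to the LUMO of partner B at B3LYP-D3(BJ)/def2-SVP, 6.5 eV. Then I look at the charge itself. Partner A has given up 0.24 e of charge at the transition state, and partner B has taken up 0.24 e of charge at the transition state.

Now the energy. What follows is electronic energy at ωB97M-V/def2-TZVP on geometries from B3LYP-D3(BJ)/def2-SVP in the gas phase, with each barrier counted from the complex of the two partners, wherever nothing else is named. How high is the climb? The calculation gives a 6.5 kcal/mol barrier at ωB97M-V/def2-TZVP//B3LYP-D3(BJ)/def2-SVP in the gas phase, in electronic energy, above the complex of the two partners. Where does the step end? The step closes with a -46.1 kcal/mol reaction energy at ωB97M-V/def2-TZVP//B3LYP-D3(BJ)/def2-SVP in the gas phase, in electronic energy, between the minima at the two ends of the path.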